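Start with the groups around the reacting atoms, as you see them in this drawing: `C[S@:9](=[O:2])[C:3](C)(C)[CH2:5]Cc1ccco1>>C[S:9][OH:2].C[C:3](C)=[CH:5]Cc1ccco1`. S9 carries a methyl group and the oxygen O2, and it is bonded to C3. What sits on C3? Two methyl groups, besides S9 and C5. C5, its neighbour, carries H5, one further hydrogen and a methylene group, and that methylene group is bonded to a furan ring at the ring carbon next to the ring oxygen. As drawn, from left to right, this step is a sulfoxide syn elimination. How many molecules stand on the product side of this one reactant? Two. One is `C[S:9][OH:2]`: a methyl group on S9, S9 bonded to O2, and O2 bearing the former H5. The other is `C[C:3](C)=[CH:5]Cc1ccco1`: C3 with its two methyl groups, doubly bonded to C5, and C5 carrying one hydrogen and the methylene group with the furan ring. Which bonds are new? H5-O2 forms, and H5 is the atom that passes from C5 to O2. Which are gone? H5-C5 breaks and C3-S9 breaks. And between the two carbons? C5-C3 rises to a double bond, while at sulfur S9-O2 drops to a single bond. The comparison is of electronic energies in the gas phase; by reaction energy is meant the difference between the separate, relaxed molecules of the two sides; one set of geometries, optimised at B3LYP-D3(BJ)/def2-SVP, serves both levels. At B3LYP-D3(BJ)/def2-SVP this step's reaction energy is 12.9 kcal/mol; at B3LYP-D3(BJ)/def2-TZVP it is 15.6 kcal/mol; that is a shift of +2.7 kcal/mol. Over 121 counted steps of this class, the shift has a median of +4.7 kcal/mol, eight of ten from +2.9 kcal/mol to +6.1 kcal/mol; this step, one of those counted, lies under that span. For a further step of this class, its reaction energy at B3LYP-D3(BJ)/def2-SVP plus 4.7 kcal/mol stands for the one at B3LYP-D3(BJ)/def2-TZVP, give or take 1.8 kcal/mol, that span's farthest reach from its median; that margin is on the change of level alone. For this step the rule yields 12.9 kcal/mol plus 4.7 kcal/mol, that is 17.6 kcal/mol, against 15.6 kcal/mol at B3LYP-D3(BJ)/def2-TZVP, 2.0 kcal/mol away, outside the margin; taken over unchanged, the value at B3LYP-D3(BJ)/def2-SVP would lie 2.7 kcal/mol from the one at B3LYP-D3(BJ)/def2-TZVP.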